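`C[C:6](C)=[O+:2][O-:1].N#Cc1cccc(C[NH2:8])c1`

Two methyl groups sit on C6 of the carbonyl oxide `C[C:6](C)=[O+:2][O-:1]`, and C6 is joined to O2 by a double bond. O2 carries the formal positive charge; O1, at the end of the chain, carries the formal negative charge and has no hydrogen. The partner is `N#Cc1cccc(C[NH2:8])c1`, a benzylamine: N8 carries two hydrogens, H8 among them, and stands on a methylene group attached to a benzene ring, with a cyano group on the ring at the meta position. The product side holds one molecule, `C[C:6](C)([O:2][OH:1])[NH:8]Cc1cccc(C#N)c1`. As drawn, from left to right, this step is an addition of an N-H bond across a carbonyl oxide.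

All the atoms of both reactants stand in this one product, which has a hydroperoxide group and an amino group on the same carbon. C6-N8 forms, joining the two reactants at C6. O1-H8 forms at the end oxygen. N8-H8 breaks, and H8 passes from N8 to O1. C6-O2 drops to a single bond. In the product C6 has four neighbours as drawn: the two methyl carbons, O2 and N8. N8 has one hydrogen, and its other two bonds go to C6 and to the methylene carbon. O2 stands between C6 and O1, and O1 bears the former H8. The product carries no formal charges.

All energies are electronic energies in the gas phase; a reaction energy is the difference between the separate, relaxed molecules of the two sides; the geometries come from B3LYP-D3(BJ)/def2-SVP and stay the same at both levels. At B3LYP-D3(BJ)/def2-SVP this step's reaction energy is -43.6 kcal/mol; at B3LYP-D3(BJ)/def2-TZVP it is -36.5 kcal/mol: the reaction energy shifts by +7.1 kcal/mol. Over 41 counted steps of this class, the shift has its median at +8.1 kcal/mol; +7.1 kcal/mol to +9.2 kcal/mol holds eight of ten; this step is among those counted and lies at the lower end of that span. For a further step of this class, its reaction energy at B3LYP-D3(BJ)/def2-SVP plus 8.1 kcal/mol stands for the one at B3LYP-D3(BJ)/def2-TZVP; 1.1 kcal/mol is the margin, as far as that span reaches from the median; such a margin covers the move from one level to the other and says nothing of the error left at the second. Applied to this step, the rule turns -43.6 kcal/mol into -35.5 kcal/mol (plus 8.1 kcal/mol); the calculation at B3LYP-D3(BJ)/def2-TZVP has -36.5 kcal/mol, a gap of 1.0 kcal/mol, inside the margin; without the median shift the two values lie 7.1 kcal/mol apart. B3LYP-D3(BJ)/def2-TZVP puts this step's reaction energy too high: on the same geometries ωB97M-V/def2-TZVP gives -44.1 kcal/mol.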